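The forecaster saw only the drawn structures, the list of bonds that change, and the kind of barrier that was asked for. It saw no energy, no length and no bond order from the calculation.

What do the structures show? The reaction is `C=[CH:5]C.[H]/[N:1]=[C:6](\N)[CH3:7]>>C=[C:5](C)[NH:1][C:6](N)=[CH2:7].[H][H]`. Partner A is `C=[CH:5]C`, which bears H5 and C5, and partner B is `[H]/[N:1]=[C:6](/[CH3:7])N`, which bears N1, C6, C7 and H7. N1-C5 forms and H7-H5 forms, while C5-H5 breaks and C7-H7 breaks. In the drawing C6-N1 drops to a single bond and C7-C6 rises to a double bond. The reacting atoms close a ring of six atoms at the transition state, and dihydrogen leaves as the second product.

How high would the barrier be? The forecaster reasoned that the vinylic bond from C5 to its hydrogen is among the strongest that a carbon can have. It thought that the methyl bond to hydrogen beside the imine carbon is only slightly weakened. The forecaster argued that the nitrogen would find no electronic pull at the alkene carbon it attacks. The climb was therefore expected to lie in the range of thermal dehydrogenations that have no catalyst.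

Where on the path would the saddle point sit? The forecaster judged that the bonds given up should outweigh those won, and it concluded that the transition state should be late. Both bonds from carbon to hydrogen were expected to be largely broken there. The bond between the two hydrogens was expected to stand near its final length.

Now to the optimised saddle point and its geometry. The hydrogen pair comes up to begin with: the calculation finds an H7-H5 distance of 1.05 Å at the transition state, against an H7-H5 distance of 0.76 Å at the product end of the path. The blind forecast of 0.92 Å for H7-H5 at the transition state came out 0.13 Å too short, which counts as a hit.

The vinylic bond to hydrogen is the next question. It starts from a C5-H5 distance of 1.10 Å at the reactant end of the path and shows a C5-H5 distance of 1.46 Å at the transition state. On this stretch, the forecast of 1.55 Å for C5-H5 came out 0.09 Å too long, which counts as a hit.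

What of the other two bonds of the ring? The same structure has a C7-H7 distance of 1.40 Å and an N1-C5 distance of 1.51 Å. The motion across the saddle point belongs to a single imaginary frequency of 1551i cm-1; of the stretching of the four forming and breaking bonds in the imaginary mode, H7-H5 makes up 48%, and of the stretching of the four forming and breaking bonds in the imaginary mode, N1-C5 makes up 0%.

How far has each bond come? For this question, charges are IAO charges and bond orders are Wiberg bond orders in the IAO basis, at B3LYP-D3(BJ)/def2-SVP. At the nitrogen end, N1-C5 has covered 82% of the way to its product bond order at the transition state, and H7-H5 has covered 37% of the way to its product bond order. For the two bonds from carbon to hydrogen, C5-H5 has covered 53% of the way to its product bond order, and C7-H7 has covered 50% of the way to its product bond order. Over the whole ring, on average the four forming and breaking bonds stand at 55% of their change in bond order. Regarding the place of the saddle point, the blind forecast that the transition state would be late does not hold: this is a central transition state.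

What does it cost to bend each molecule into this shape? Here an energy is needed, and what follows is electronic energy at ωB97M-V/def2-TZVP on geometries from B3LYP-D3(BJ)/def2-SVP in the gas phase wherever nothing else is named, with each barrier counted from the separated molecules. Splitting the saddle point into its two molecules yields an electronic distortion energy of partner A of 66.0 kcal/mol at B3LYP-D3(BJ)/def2-SVP in the gas phase. For the other molecule there is an electronic distortion energy of partner B of 38.1 kcal/mol at B3LYP-D3(BJ)/def2-SVP in the gas phase. Set against these stands an electronic interaction energy of -34.5 kcal/mol between the two distorted partners at the transition state at B3LYP-D3(BJ)/def2-SVP in the gas phase.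

How high, finally, is the climb? In the computed comparison of methods, the barrier in electronic energy above the separated molecules in the gas phase, always with the saddle point and the minima on both sides as optimised at B3LYP-D3(BJ)/def2-SVP, comes to 69.7 kcal/mol at B3LYP-D3(BJ)/def2-SVP, 80.4 kcal/mol at M06-2X/def2-TZVP and 81.7 kcal/mol at ωB97M-V/def2-TZVP. The blind forecast of 82.0 kcal/mol for the barrier in electronic energy above the separated molecules at ωB97M-V/def2-TZVP//B3LYP-D3(BJ)/def2-SVP in the gas phase came out 0.3 kcal/mol too high, which counts as a hit.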